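`CC[C:2]1=[CH:5][CH2:7][N:1]=[N:6][C@@H:4]1c1ccccc1`

The one position that varies here is the group on C2, and four groups are tried there: ethyl in `CCC1=CCN=N[C@@H]1c1ccccc1`, methoxymethyl in `COCC1=CCN=N[C@@H]1c1ccccc1`, chloro in `ClC1=CCN=N[C@@H]1c1ccccc1` and fluoro in `FC1=CCN=N[C@H]1c1ccccc1`. Each reactant is a six-membered ring with two neighbouring nitrogens joined by a double bond, one carbon-carbon double bond, and a phenyl group on a ring carbon. With labels, the ethyl case runs `CC[C:2]1=[CH:5][CH2:7][N:1]=[N:6][C@@H:4]1c1ccccc1>>CC/[C:2]([CH:5]=[CH2:7])=[CH:4]/c1ccccc1.[N:1]#[N:6]`, and the other three use the same labels on the reacting atoms.

What all four share: the ring opens and dinitrogen leaves. C7-N1 breaks and C4-N6 breaks. C7-C5 rises to a double bond, C2-C4 rises to a double bond, and C5-C2 drops to a single bond. N6-N1 ends up as the triple bond of dinitrogen. What remains is an open chain of four carbons, C7, C5, C2, C4, with double bonds at both ends, phenyl on C4 and the varied group on C2.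

Where does the varied group sit relative to all this? C2 is bonded directly to C4, and reaches C7 through C5. The group is attached to neither of the atoms pairs that come apart, but it stands one bond away from C4.

Grouping by the atom bonded to C2 gives two pairs. Ethyl and methoxymethyl both attach through a methylene carbon, and the methoxymethyl group has its oxygen one atom further out. Chloro and fluoro attach through the halogen itself, directly on the ring double bond.

Open questions: how high is the barrier for each group, how do the members within a pair compare, and what else changes from member to member?

Convention for these notes: energies are given in electronic energy at ωB97M-V/def2-TZVP//B3LYP-D3(BJ)/def2-SVP in the gas phase, unless something else is named, and a barrier is counted from the reactant at its lowest located minimum.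

Inside the carbon-attached pair, the barrier in electronic energy above the reactant at its lowest located minimum at ωB97M-V/def2-TZVP//B3LYP-D3(BJ)/def2-SVP in the gas phase for the methoxymethyl member, 13.3 kcal/mol, is lower than that for the ethyl member, 14.8 kcal/mol. Inside the halogen pair, the barrier in electronic energy above the reactant at its lowest located minimum at ωB97M-V/def2-TZVP//B3LYP-D3(BJ)/def2-SVP in the gas phase for the chloro member, 13.8 kcal/mol, and that for the fluoro member, 12.9 kcal/mol, are about the same. Across the four groups the calculation finds a range of 1.9 kcal/mol between the lowest and the highest value of the barrier in electronic energy above the reactant at its lowest located minimum at ωB97M-V/def2-TZVP//B3LYP-D3(BJ)/def2-SVP in the gas phase in the series.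

Next quantity: what does the whole step come to, from the ring to the open chain plus dinitrogen? In rising order of the reaction energy in electronic energy between the separate, relaxed molecules of the two sides at ωB97M-V/def2-TZVP//B3LYP-D3(BJ)/def2-SVP in the gas phase: the fluoro member, -40.0 kcal/mol; the chloro member, -38.0 kcal/mol, and the methoxymethyl member, -37.1 kcal/mol, about the same; the ethyl member, -36.0 kcal/mol.

Now the saddle point itself. A second convention, for anything on bonds and charges: the bond orders are of Wiberg's kind, in the IAO basis and the charges are IAO charges, at B3LYP-D3(BJ)/def2-SVP.

How far has the ring opened at that point? The transition state is early in all four members.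

And the two breaking bonds, pair by pair? C4-N6 at the transition state of the ethyl member, 1.98 Å, is longer than C7-N1, 1.74 Å, and C7-N1 at the transition state of the methoxymethyl member, 1.74 Å, is shorter than C4-N6, 1.96 Å. In the halogen pair, the optimised structures have lengths of 1.71 Å for C7-N1 and 1.98 Å for C4-N6 at the transition state of the chloro member and lengths of 1.68 Å for C7-N1 and 1.99 Å for C4-N6 at the transition state of the fluoro member.

Then the charges, one atom at a time. C4 is bonded to C2 and to the phenyl group. What charge does it carry at the saddle point? In rising order of the charge on C4 at the transition state: the fluoro member, -0.14 e; the chloro member, -0.11 e, and the ethyl member, -0.10 e, and the methoxymethyl member, -0.10 e, about the same.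

C7 is the carbon at the other end of the ring opening. What charge does that atom carry? The carbon-attached pair has -0.20 e on C7 at the transition state of the ethyl member and -0.20 e on C7 at the transition state of the methoxymethyl member. The halogen pair has -0.19 e on C7 at the transition state of the chloro member and -0.18 e on C7 at the transition state of the fluoro member.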